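`CC(C)C[C:9]#[N+:1][N-:4][C:2](C)=[CH2:8]`

Which bonds have to be made and broken among C9, N1, N4, C2 and C8 can be read from the drawing: `CC(C)C[C:9]#[N+:1][N-:4][C:2](C)=[CH2:8]>>CC(C)C[C:9]1=[N:1][N:4]=[C:2](C)[CH2:8]1`. As drawn, from left to right, this step is a 1,5-electrocyclisation of an N-vinyl nitrile imine. The reactant is an open chain with these five atoms in a row. C9 carries an isobutyl group and no hydrogen, and a triple bond joins it to N1. N1 bears the formal positive charge and N4 the formal negative charge. N4 is bonded to C2, which carries a methyl group and is joined by a double bond to C8, a methylene end with two hydrogens. C9-C8 is the new bond: it joins the two ends of the chain, and a five-membered ring closes. No pair of atoms loses its connection, and no sigma bond is gone from the drawing. C9-N1, triple in the reactant, is a double bond in the product. N4-C2 rises to a double bond. C2-C8 drops to a single bond. The product is a neutral ring with two adjacent nitrogens and no formal charges. In that ring, C8 has four single bonds, two of them to hydrogen, while C9 and C2 each have a double bond to nitrogen. The geometries come from B3LYP-D3(BJ)/def2-SVP and stay the same at both levels; the energies are electronic, in the gas phase; reaction energies are differences between the reactant and the product, each at its lowest located minimum. The reaction energy of this step is -44.3 kcal/mol at M06-2X/def2-TZVP, -49.7 kcal/mol at ωB97M-V/def2-TZVP; that is a shift of -5.4 kcal/mol. In this class, with 133 steps counted, shifts run from -6.5 kcal/mol to -5.1 kcal/mol in eight cases of ten, with a median of -5.8 kcal/mol; this step is among those counted and lies inside that span. On a further step of the class, take 5.8 kcal/mol off the value at M06-2X/def2-TZVP, and the result estimates its reaction energy at ωB97M-V/def2-TZVP, allowing 0.7 kcal/mol (how far the span above reaches from its median); such a margin covers the move from one level to the other and says nothing of the error left at the second. Worked on this step, -44.3 kcal/mol less 5.8 kcal/mol makes -50.1 kcal/mol, against -49.7 kcal/mol at ωB97M-V/def2-TZVP, 0.4 kcal/mol away, inside the margin.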